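Notes to self on the cycloaddition `FC(F)(F)[C:8]([CH:6]=[CH2:4])=[O:9].C1C[CH:7]=[CH:5]O1>>FC(F)(F)[C:8]1=[CH:6][CH2:4][C@H:7]2CCO[C@H:5]2[O:9]1`. The forecaster thought at once of a cycloaddition in which a four-atom unit with oxygen at one end takes up a two-carbon unit. That much can also be read off the drawings. One molecule carries a vinyl group and a trifluoromethyl group on a carbonyl carbon, and the other is a five-membered ring with one oxygen and one double bond next to that oxygen. For naming, partner A is `[CH2:4]=[CH:6][C:8](=[O:9])C(F)(F)F`, which bears C4, C6, C8 and O9, and partner B is `[CH:7]1=[CH:5]OCC1`, which bears C5 and C7. Two new bonds appear in the product, C4-C7 forms and O9-C5 forms, and a new six-membered ring is fused onto the old five-membered one.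

Now the forecaster's chain of thought, kept short. The forecaster reasoned that the trifluoromethyl group pulls the empty orbital of the ketone down. It reasoned that the ring oxygen pushes the filled orbital of the cyclic ether up. The gap between these two orbitals was expected to be small, so the barrier was expected to be low for a thermal cycloaddition. The forecaster assumed that counting in enthalpy from separated molecules would still leave some climb to pay. On the geometry, the forecaster pictured C7 as the nucleophilic end and C4 as the electrophilic end. The carbon-carbon bond was therefore expected to run ahead of the oxygen-carbon bond. The forecaster thought that positive charge growing on C5 would be steadied by the neighbouring ring oxygen, so the O9-C5 contact should still be long at the saddle point. The forecaster judged that the reaction would release a lot of heat and that the saddle point should sit near the reactant side.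

On to the calculation, geometry before energy. The reacting atoms close a ring of six atoms at the saddle point, in the endo arrangement. For the carbon-carbon contact, the optimised structure has C4-C7 measuring 2.02 Å at the transition state, to be set beside C4-C7 measuring 1.53 Å at the product end of the path. On this length, the blind forecast of 2.10 Å for C4-C7 at the transition state is 0.08 Å longer than the calculated value and counts as a hit. The other contact comes next in my notes: the same structure shows O9-C5 measuring 2.47 Å, and the path ends with O9-C5 measuring 1.44 Å at the product end of the path. The blind forecast of 2.70 Å for O9-C5 at the transition state is 0.23 Å longer than the calculated value.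

How far have the bonds come, counted in bond order and not in distance? A word on definitions: the bond orders are of Wiberg's kind, in the IAO basis and the charges are IAO charges, at B3LYP-D3(BJ)/def2-SVP. In these terms the bond order of C4-C7 at the transition state, 0.48, is larger than that of O9-C5, 0.14. Expressed as progress, C4-C7 has covered 48% of the way to its product bond order at the transition state, while O9-C5 has covered 16% of the way to its product bond order. Worth writing down as well: on average the two forming bonds stand at 32% of their change in bond order. As to where the saddle point lies along the way, the blind forecast that the transition state would be early holds: the transition state is early.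

The orbital energies are worth keeping for later use. Partner B has its filled frontier level as the HOMO of partner B at -5.8 eV at B3LYP-D3(BJ)/def2-SVP, and the empty level it meets is the LUMO of partner A at -2.7 eV at B3LYP-D3(BJ)/def2-SVP. For the two possible pairings, the gap from the HOMO of partner B to the LUMO of partner A at B3LYP-D3(BJ)/def2-SVP, 3.1 eV, is smaller than the gap from the HOMO of partner A to the LUMO of partner B at B3LYP-D3(BJ)/def2-SVP, 8.7 eV.

Then the energies. Convention for everything below: energies are given in enthalpy at ωB97X-D/def2-SVP//B3LYP-D3(BJ)/def2-SVP in the gas phase, unless something else is named, and a barrier is counted from the separated molecules. What does it cost to bend each partner into shape, and what comes back? Here the 15.1 kcal/mol of electronic energy to distort partner A, the 8.0 kcal/mol of electronic energy to distort partner B and the electronic interaction energy of -18.2 kcal/mol between them add up to the barrier of 4.9 kcal/mol in electronic energy above the separated molecules at B3LYP-D3(BJ)/def2-SVP in the gas phase. The end point of the reaction is given by a reaction energy of -40.6 kcal/mol in enthalpy between the separate, relaxed molecules of the two sides at ωB97X-D/def2-SVP//B3LYP-D3(BJ)/def2-SVP in the gas phase. The larger basis set with the same functional yields a barrier in enthalpy above the separated molecules at ωB97X-D/def2-TZVP//B3LYP-D3(BJ)/def2-SVP in the gas phase that comes to 13.7 kcal/mol. The value I keep as the reference for these notes is a barrier in enthalpy above the separated molecules at ωB97X-D/def2-SVP//B3LYP-D3(BJ)/def2-SVP in the gas phase that comes to 9.6 kcal/mol. For the height of the climb, the blind forecast of 12.0 kcal/mol for the barrier in enthalpy above the separated molecules at ωB97X-D/def2-SVP//B3LYP-D3(BJ)/def2-SVP in the gas phase lies 2.4 kcal/mol over the calculated value. For steps of this kind the more reliable ωB97M-V/def2-TZVP puts the reaction energy about 5 kcal/mol higher than ωB97X-D/def2-SVP does, which would make it about -36 kcal/mol in enthalpy for this step.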